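`C=[C:6](C)[C:8](=O)/[N:7]=[CH:4]\[NH2:9]`

A: Start with what sits where. C8 carries the carbonyl oxygen and has two further neighbours: C6, the inner carbon of an isopropenyl group, and N7. N7 is doubly bonded to C4. C4 carries one hydrogen and the amino nitrogen N9. The step as drawn is `C=[C:6](C)[C:8](=O)/[N:7]=[CH:4]\[NH2:9]>>C=[C:6](C)[C@@H:4]([N:7]=[C:8]=O)[NH2:9]`.

B: What must happen to the bonds?

A: C8-C6 breaks and a new bond C6-C4 forms, so the isopropenyl group moves from C8 to C4. C8-N7 rises to a double bond, and C4-N7 drops to a single bond. On the right-hand side N7 sits in an isocyanate group with C8, and C4 is a stereocentre bearing hydrogen, N9, C6 and N7.

B: And N9?

A: N9-C4 is drawn single on both sides. At the transition state four atoms, C6, C8, N7 and C4, form a ring, and N9-C4 lies outside it.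

B: What was the forecast from the structures alone?

A: The forecaster reasoned that a four-centre transfer would be costly because the migrating carbon could not bond well to both termini at once. The forecaster assumed that the new isocyanate would be paid for by the lost imine double bond. A high climb should follow from those two thoughts.

B: And the sequence of events?

A: The forecaster argued that C8-C6 would break ahead of the closing of C6-C4. The acyl fragment should relax toward an isocyanate as soon as that bond lengthened; the new bond could only close once C6 had pivoted into place. That order should give a path in two stages, with a loosely bound stretch behind the saddle point. The forecaster expected a central transition state, midway between the two ends.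

B: Then walk the path. What has to be fixed first?

A: Two conventions. Energies are given in electronic energy at B3LYP-D3(BJ)/def2-SVP in the gas phase, unless something else is named, and a barrier is counted from the minimum at the reactant end of the path. Also, the bond orders are of Wiberg's kind, in the IAO basis and the charges are IAO charges.

B: Which distances are worth watching?

A: C6-C4 and C8-C6, the bond that forms and the bond that breaks. In the calculation, 1% into the stretch of the path in which the bonds change, the electronic energy at B3LYP-D3(BJ)/def2-SVP in the gas phase stands at 24.3 kcal/mol above the minimum at the reactant end of the path; C6-C4 is 2.87 Å long (bond order 0.02), C8-C6 is 1.52 Å long (0.92).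

B: Where is the top of the climb, and how high does it stand?

A: The transition state lies at 73% of the stretch of the path in which the bonds change. The calculation gives a 69.3 kcal/mol barrier in electronic energy above the minimum at the reactant end of the path at B3LYP-D3(BJ)/def2-SVP in the gas phase. Beside it stands a 68.6 kcal/mol barrier in electronic energy above the minimum at the reactant end of the path at ωB97M-V/def2-TZVP//B3LYP-D3(BJ)/def2-SVP in the gas phase.

B: How did the forecast do on those two questions?

A: On the height of the climb, the blind forecast of 40.0 kcal/mol for the barrier in electronic energy above the minimum at the reactant end of the path at B3LYP-D3(BJ)/def2-SVP in the gas phase came out 29.3 kcal/mol too low. As for where the saddle sits, the blind forecast that the transition state would be central holds: judged by how far the bond changes have come, the transition state is central.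

B: What do the same two bonds look like once the saddle is behind us?

A: The last point to look at lies behind the saddle. Along the path, 75% into the stretch of the path in which the bonds change, the electronic energy at B3LYP-D3(BJ)/def2-SVP in the gas phase stands at 68.7 kcal/mol above the minimum at the reactant end of the path; C6-C4 is 1.97 Å long (bond order 0.49), C8-C6 is 1.92 Å long (0.40). At 75% of that stretch the path is not yet at its end: the energy there lies 57.4 kcal/mol above the minimum at the product end of the path. The calculation puts the whole step at an 11.3 kcal/mol reaction energy in electronic energy between the minima at the two ends of the path at B3LYP-D3(BJ)/def2-SVP in the gas phase.

B: Do the two carbon-carbon bonds change together or one after the other?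

A: C8-C6 reaches half of its change at 71% of the stretch of the path in which the bonds change. Beside that, C6-C4 reaches half of its change at 75% of that stretch. Concerning the sequence, the blind forecast that C8-C6 would change before C6-C4 along the path stays open: the calculation does not settle it.

B: And the shape of the whole path?

A: The forecast that the path would run in two stages does not hold: the path runs in one stage.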